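What lay before the forecaster was a pair of drawn structures, the list of bonds that change, and the statement of what was asked; no energy, no distance and no bond order of the calculation was at hand. The case itself is quickly described. In the naming used throughout, partner A is `[CH2:9]=[CH:7]/[CH:3]=[CH:2]/Br`, which bears C2, C3, C7 and C9, and partner B is `O=C1[CH:5]=[CH:1]C(=O)C(Cl)=C1`, which bears C1 and C5. Partner A is an open chain of four carbons with a bromine on C2 and an unsubstituted methylene end at C9. Partner B is a six-membered ring with two carbonyl groups, a chlorine on one of its two ring double bonds, and C1 and C5 as the carbons of the other. In the step, C9-C5 forms and C2-C1 forms. C7-C3 rises to a double bond. C9-C7 drops to a single bond, C3-C2 drops to a single bond, and C5-C1 drops to a single bond. The reacting atoms close a ring of six at the transition state, in the endo arrangement, and the product `O=C1C(Cl)=CC(=O)[C@H]2CC=C[C@@H](Br)[C@@H]12` carries the new ring fused to the old one.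

From these drawings the forecaster reasoned that the two carbonyl groups and the remote chlorine should pull electron density out of the reacting double bond of the ring compound. The forecaster judged the bromine to give a little and to take a little, so that the chain should be a less eager partner than an alkyl-bearing one. A barrier between that of an unactivated pair and that of a strongly donating chain was therefore expected. On the geometry, the forecaster argued that the bromine-bearing end would be the less nucleophilic terminus, so that its new bond should be the longer one at the saddle point. The bond from the methylene end was expected to be the shorter of the two. The forecaster pictured the transition state as central in bond-forming progress.

The geometry comes before any energy. At the optimised saddle point the methylene end is found with C9-C5 measuring 2.07 Å at the transition state. For this distance, the forecast of 2.15 Å for C9-C5 was 0.08 Å too long, which counts as a hit. The bromine-bearing end has C2-C1 measuring 2.39 Å. The forecast of 2.40 Å for C2-C1 was 0.01 Å too long, which counts as a hit. For reference, the product end of the path shows C9-C5 measuring 1.53 Å at the product end of the path and C2-C1 measuring 1.54 Å.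

Distances say where the atoms are; how much bonding has developed needs another quantity, and a convention for it: by bond order is meant the Wiberg bond order in the IAO basis, by charge the IAO charge, at B3LYP-D3(BJ)/def2-SVP. On that scale, the bond order of C2-C1 at the transition state, 0.28, is smaller than that of C9-C5, 0.45. Set against the product, C9-C5 has covered 44% of the way to its product bond order at the transition state, and C2-C1 has covered 28% of the way to its product bond order. The calculation also assigns a synchronicity of 0.78 at the transition state. Within the six-atom ring, the bond between the two carbons of partner B retains a bond order of 1.38 for C5-C1 at the transition state, and the central bond of partner A stands at a bond order of 1.42 for C7-C3. Across both new bonds, the two forming bonds have made 36% of their change in bond order on average. As to the position of the saddle point along the step, the blind forecast that the transition state would be central does not hold: the transition state is early.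

Charge is also redistributed between the two molecules: partner A has given up 0.18 e of charge at the transition state. The frontier orbitals of the separate molecules can be set beside this, for the gap from the HOMO of partner A to the LUMO of partner B at B3LYP-D3(BJ)/def2-SVP, 2.6 eV, is smaller than the gap from the HOMO of partner B to the LUMO of partner A at B3LYP-D3(BJ)/def2-SVP, 6.4 eV.

There remains the energy, and its convention has to be fixed beforehand: barriers are counted from the separated molecules; unless something else is named they are given in electronic energy, in the gas phase, at ωB97M-V/def2-TZVP//B3LYP-D3(BJ)/def2-SVP. The product side lies at a reaction energy in electronic energy between the separate, relaxed molecules of the two sides at ωB97M-V/def2-TZVP//B3LYP-D3(BJ)/def2-SVP in the gas phase that comes to -44.4 kcal/mol. The climb to the saddle point comes out as a 13.5 kcal/mol barrier in electronic energy above the separated molecules at ωB97M-V/def2-TZVP//B3LYP-D3(BJ)/def2-SVP in the gas phase. On this last item, the blind forecast of 14.0 kcal/mol for the barrier in electronic energy above the separated molecules at ωB97M-V/def2-TZVP//B3LYP-D3(BJ)/def2-SVP in the gas phase was 0.5 kcal/mol too high, which counts as a hit.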